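`FC(F)(F)[C:9]1=[C:8](c2ccc(Cl)cc2)[C@H:5]2CC[C@@H:1]1[C:2]2=[O:3]>>[O+:3]#[C-:2].FC(F)(F)[C:9]1=[CH:1]CC[CH:5]=[C:8]1c1ccc(Cl)cc1`

`FC(F)(F)[C:9]1=[C:8](Br)[C@@H:5]2CC[C@H:1]1[C:2]2=[O:3]>>[O+:3]#[C-:2].FC(F)(F)[C:9]1=[CH:1]CC[CH:5]=[C:8]1Br`

As drawn, from left to right, either reaction is a cheletropic loss of carbon monoxide from a cyclic ketone to a diene.

The single change between the two structures is the group on C8: the 4-chlorophenyl member carries a 4-chlorophenyl ring on that carbon, and the bromo member carries a bromine atom. The rest of the drawn skeleton is common to both. Each reactant is a bridged bicyclic ketone. Its bridgehead carbons, C1 and C5, are linked by three bridges: the carbonyl carbon C2 with its oxygen O3, the alkene pair C8 and C9, and an unlabelled chain of two methylene carbons. C9 bears a trifluoromethyl group in both members. In both reactions two bonds break, C5-C2 and C1-C2, and no two atoms become newly joined. C2 and O3 leave as carbon monoxide, and C2-O3 rises to a triple bond. In the remaining carbon frame, C8-C9 drops to a single bond, C5-C8 rises to a double bond and C9-C1 rises to a double bond. The varied group therefore sits on an atom that keeps all its neighbours, and that atom is bonded directly to C5, which loses its bond to C2. The other product of each member is a diene in a six-membered ring. In it, C1 and C5 are the end carbons of the diene, each with one hydrogen, while C9 keeps the trifluoromethyl group and C8 keeps the varied group.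

The numbers compared are electronic energies at B3LYP-D3(BJ)/def2-SVP; both media use one set of geometries, optimised in the gas phase; at 1.0 kcal/mol or less a gap counts as too close to call; both members' barriers are counted from the reactant at its lowest located minimum. For the 4-chlorophenyl member the barrier in the gas phase is 36.3 kcal/mol, for the bromo member it is 34.8 kcal/mol: the two lie 1.5 kcal/mol apart, and the bromo member has the lower barrier. In a conductor-like polarizable continuum model of acetonitrile one finds a barrier of 37.9 kcal/mol for the 4-chlorophenyl member and of 35.6 kcal/mol for the bromo member: the bromo member has the lower barrier, by 2.3 kcal/mol. The barriers move by +1.6 kcal/mol for the 4-chlorophenyl member and by +0.8 kcal/mol for the bromo member between the gas phase and the conductor-like model of acetonitrile; the gap, the bromo member's barrier less the 4-chlorophenyl member's, goes from -1.5 kcal/mol to -2.3 kcal/mol: a move of 0.8 kcal/mol. With 320 pairs of 264 reactions of this class counted, the same change of medium moves a barrier by 2.0 kcal/mol in the median and a pair's gap by 0.3 kcal/mol, sizes without sign; eight of ten gaps move by 0.6 kcal/mol or less; the order that is called in the gas phase, in 131 pairs, stands in the conductor-like model of acetonitrile in 116, is turned round in none and is too close to call in 15; this pair is one of those counted. Should a further pair of this class come up, the estimate of the gap in the conductor-like model of acetonitrile is the gap in the gas phase, to within 0.6 kcal/mol in eight cases of ten; a single barrier is another matter: its median move, 2.0 kcal/mol, is at least twice the gap's, 0.3 kcal/mol; what is counted is what the change of medium does to a pair's gap, not the error of the continuum model. With 0.8 kcal/mol, the move of this pair's gap lies beyond the allowance of 0.6 kcal/mol; the order of the two holds, with the bromo member the lower in the gas phase as in the conductor-like model of acetonitrile.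

How often such an estimate holds was counted on some computed cases of the class; for further cases it may hold less often.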